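Start at the reactant end of the path, where no bond has begun to change and the molecule is still the ether `C#CCOC(=C)c1ccc(C)cc1`. The step as drawn, with its reacting atoms labelled, is `Cc1ccc([C:2]([O:9][CH2:3][C:7]#[CH:5])=[CH2:1])cc1>>Cc1ccc([C:2](=[O:9])[CH2:1][CH:5]=[C:7]=[CH2:3])cc1`. As drawn, from left to right, this step is a propargyl Claisen-type [3,3]-sigmatropic rearrangement to an allene.

Read the reactant outward from the oxygen. O9 has two neighbours. On one side sits C2, a carbon of an enol ether: it is double-bonded to C1, a methylene end with two hydrogens, and it also carries a benzene ring. That ring has six carbons and bears a methyl group at the position opposite C2, so the methyl group is attached to none of the reacting atoms. On the other side of O9 sits C3, a methylene carbon with two hydrogens, joined to C7. C7 has no hydrogen and is triple-bonded to C5, the alkyne end, which bears one hydrogen. The aryl ring on C2 is therefore the one group on the reacting atoms; C1, C3 and C5 otherwise carry only hydrogens.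

Now the product, an aryl ketone with an allene at the end of its chain. C2 keeps its ring and is double-bonded to O9. C1 is now a methylene link between C2 and C5. C5 keeps its hydrogen and is double-bonded to C7, and C7 is double-bonded to C3, which has become the methylene end of the allene.

Between these two structures one bond forms and one breaks. The new bond is C1-C5, which joins the alkene end to the alkyne end. The bond that breaks is O9-C3, which takes the oxygen off the propargyl part. Four further bonds change with them. C2-O9 rises to a double bond, and C1-C2 drops to a single bond. C3-C7 rises to a double bond, and C7-C5, triple in the reactant, is double in the product. No hydrogen moves: each stays on the carbon that held it. At the saddle point the reacting atoms form a ring of six atoms: C1, C2, O9, C3, C7 and C5. How far have C1-C5 and O9-C3 come at that point?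

A bond's progress is the share made of its change in Wiberg bond order from end to end of the path; the energies, electronic, in the gas phase, at B3LYP-D3(BJ)/def2-SVP, count from the minimum at the reactant end of the path. 22.0 kcal/mol is the barrier, -30.0 kcal/mol the reaction energy. The saddle point in numbers: C1-C5 2.06 Å (bond order 0.42) and O9-C3 1.62 Å (bond order 0.68). At the saddle point the two forming and breaking bonds have come 34% of their way on the mean; its class, 190 steps computed alike, has a median of 38%, with eight of ten from 35% to 41%: this step lies at the lower edge of that span, within a point of its end. These steps split at their median reaction energy, -24.2 kcal/mol: the more downhill half has its saddle points at a median of 37%, the other half at 40%: in this class the bonds have come less far at the saddle points of the more downhill steps; this step is of the more downhill half. Three classes, computed alike and ordered by their median reaction energies, each with that median and, behind it, the median of how far the bonds have come at its saddle points: 129 steps of the kind a 1,3-dipolar cycloaddition of a nitrile oxide to an alkyne: -76.2 kcal/mol, 18%; this step's own class, 190 steps: -24.2 kcal/mol, 38%; 385 steps of the kind an azide-tetrazole ring closure: +0.9 kcal/mol, 36%. Within 3 points of the median of this step's class: there lie eight of ten or more of its steps, and so much a next step of the class has to allow for; less far the more downhill that next step is. At the more reliable ωB97M-V/def2-TZVP the median reaction energy for the azide-tetrazole ring closure would be about -5 kcal/mol in place of +0.9 kcal/mol, so over half of the steps counted for it are downhill, not uphill.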